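The first thought comes on sight of the step `CCC[CH2:2][CH2:9][O:1][C:5](SC)=[S:3]>>CCC[CH:2]=[CH2:9].CS[C:5](=[O:1])[SH:3]`. The step drawn here, read from left to right, is a Chugaev elimination. The forecaster thought of S3 as an internal base that should take H2 from C2 through a ring of six atoms.

The structures themselves are simple to read. In the reactant, a five-carbon chain is joined through C9 to O1. O1 is joined to C5, which also bears the doubly bonded S3 and a methylthio group. C2 is the next carbon along the chain from C9; it carries H2 and a propyl group, and C9 is a primary carbon. On the way to the products H2-S3 forms, while H2-C2 and C9-O1 break. C2-C9 rises to a double bond, O1-C5 rises to a double bond, and C5-S3 drops to a single bond.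

The forecaster assumed that a primary C9 would offer no special stabilisation of partial positive charge beyond ordinary inductive effects. It concluded that the barrier should stay in the range of unactivated primary cases. The forecaster reasoned that freezing the chain into the ring would add an entropic cost to the electronic barrier. From these two arguments the forecaster inferred a figure for the free energy of activation. The forecaster judged C9-O1 to be the weakest link and expected it to be clearly stretched at the top of the path. H2-C2 was thought to stretch as well, with H2 roughly midway toward S3. The forecaster concluded that both bonds would be partly but not predominantly broken and that the transition state would be central.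

How high does the step lie, and how far have the bonds moved at its top? Barriers are counted from the reactant at its lowest located minimum; unless something else is named they are given in free energy (harmonic, 1 atm), in the gas phase, at ωB97M-V/def2-TZVP//B3LYP-D3(BJ)/def2-SVP. For this step the calculation gives a 39.4 kcal/mol barrier in free energy (harmonic, 1 atm) above the reactant at its lowest located minimum at ωB97M-V/def2-TZVP//B3LYP-D3(BJ)/def2-SVP in the gas phase. The blind forecast of 36.0 kcal/mol for the barrier in free energy (harmonic, 1 atm) above the reactant at its lowest located minimum at ωB97M-V/def2-TZVP//B3LYP-D3(BJ)/def2-SVP in the gas phase was 3.4 kcal/mol too low. The balance of the step is a reaction energy in free energy (harmonic, 1 atm) between the separate, relaxed molecules of the two sides at ωB97M-V/def2-TZVP//B3LYP-D3(BJ)/def2-SVP in the gas phase that comes to -5.7 kcal/mol. The path has a single stage, and the transition state has a single imaginary frequency of 508i cm-1.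

The geometry comes next, beginning with the carbon that gives up H2. The optimised structure goes from an H2-C2 distance of 1.10 Å at the reactant end of the path to an H2-C2 distance of 1.24 Å at the transition state. The forecast of 1.38 Å for H2-C2 was 0.14 Å too long. The bond to the departing oxygen is the next one to ask about. Here the path runs from a C9-O1 distance of 1.44 Å at the reactant end of the path to a C9-O1 distance of 2.07 Å at the transition state. The forecast of 1.95 Å for C9-O1 was 0.12 Å too short, which counts as a hit. On the sulfur side, the computed path passes through an H2-S3 distance of 1.82 Å and ends with an H2-S3 distance of 1.36 Å at the product end of the path.

How far have the bonds come in electronic terms? By bond order is meant the Wiberg bond order in the IAO basis, by charge the IAO charge, at B3LYP-D3(BJ)/def2-SVP. The three bonds that form or break carry an H2-C2 bond order of 0.58 at the transition state, a C9-O1 bond order of 0.31 and an H2-S3 bond order of 0.31. The remaining bonds of the ring show a C2-C9 bond order of 1.34, an O1-C5 bond order of 1.52 and a C5-S3 bond order of 1.29. O1 goes from a charge of -0.30 e on O1 at the reactant end of the path to a charge of -0.41 e on O1 at the transition state. Set on a common scale, these bond orders read as follows for each bond in turn. C9-O1 stands at 65% of its change in bond order, and H2-C2 stands at 38% of its change in bond order. By this measure C9-O1 has gone further than the forecaster's guess of partly but not predominantly broken. H2-S3 stands at 32% of its change in bond order. The three forming and breaking bonds have made 45% of their change in bond order on average. The blind forecast that the transition state would be central holds: this is a central transition state.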